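In `C/[CH:1]=[C:2](/N)[C:7](=O)[CH2:9]N>>C[CH:1]([C:2](N)=[C:7]=O)[CH2:9]N`, which bonds change, and how far does the barrier of this step depend on the kind of calculation?

C9-C1 has to be made and C9-C7 has to be broken.

What is called its class here: steps of two public data sets, computed anew, whose bonds form, break and change in order between the same elements and in the same pattern as this one's.

Now read the reactant along its chain. It is an open-chain ketone: C7 carries the carbonyl oxygen and is bonded to C2 on one side and to C9 on the other. C9 is a methylene carbon that bears an amino group. C2 bears a second amino group and is joined to C1 by a carbon-carbon double bond. C1 bears one hydrogen and a methyl group. Neither drawn structure contains a ring.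

Next, follow C9. It leaves C7 and attaches to C1, and it keeps its two hydrogens and its amino group. No hydrogen changes its atom and no atom is added or lost, so the two structures are isomers. Neither amino nitrogen has a bond that changes, and the carbonyl oxygen stays on C7. C9-C7 breaks and C9-C1 forms. C2-C1 drops to a single bond, and C7-C2 rises to a double bond.

The product is a ketene. C7 now bears the oxygen and C2 and has no bond to C9, C2 bears its amino group and C1, and C1 bears its hydrogen, its methyl group, C2 and the new bond to C9.

At the saddle point, the reacting atoms C1, C2, C7 and C9 form a ring of four atoms.

On geometries from B3LYP-D3(BJ)/def2-SVP throughout: electronic energies in the gas phase, with barriers from the minimum at the reactant end of the path.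

81.0 kcal/mol at B3LYP/def2-SVP, 80.1 kcal/mol at B3LYP-D3(BJ)/def2-SVP: this step's barrier moves by -0.9 kcal/mol between the two.

Eight of ten of the 808 steps of its class computed alike show a move between -1.4 kcal/mol and +0.4 kcal/mol, with a median of -0.4 kcal/mol: this step lies inside that span.

Between B3LYP/def2-SVP and B3LYP-D3(BJ)/def2-SVP the class's median move is small, -0.4 kcal/mol: on a next step of this class computed alike it is the allowance that counts: 1.0 kcal/mol around the barrier at B3LYP/def2-SVP with the median added, as in eight of ten or more of these steps.

This step's own sum, 80.6 kcal/mol, misses its barrier at B3LYP-D3(BJ)/def2-SVP by 0.5 kcal/mol: within the allowance; taken as it is, the barrier at B3LYP/def2-SVP misses that at B3LYP-D3(BJ)/def2-SVP by 0.9 kcal/mol; this step is itself among the 808 steps counted.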